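Which bonds have to be made and broken in `CC(C)[C:5]1=[C:6](Cl)[CH2:8][O:2][C:4](=O)[CH2:7]1>>CC(C)[C:5]([C:6](Cl)=[CH2:8])=[CH2:7].O=[C:4]=[O:2]`? C7-C4 breaks and C8-O2 breaks, two bonds in all. C7-C5 rises to a double bond, C6-C8 rises to a double bond and O2-C4 rises to a double bond, while C5-C6 drops to a single bond. The ring as drawn has six atoms: C4, O2, C8, C6, C5 and C7. The isopropyl group stands on C5, the chlorine on C6, and C4 carries the carbonyl oxygen. Both bonds that break belong to that ring, so the ring opens. C4 and O2 leave with the carbonyl oxygen as carbon dioxide, and C7, C5, C6 and C8 remain as the four-carbon chain of the diene.

The step drawn here, read from left to right, is a retro-hetero-Diels-Alder loss of carbon dioxide from a 3,6-dihydro-2-pyranone to a diene.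

The drawing names the bonds and stops there. A sceptic has to ask what it leaves open. How high is the barrier? What becomes of that figure when the level of theory changes and the structures stay as they are? And where do the separate products stand against the reactant?

The saddle point and the minima on both sides were optimised at B3LYP-D3(BJ)/def2-SVP, and every other level here is a single point on those geometries. The level is B3LYP-D3(BJ)/def2-SVP in the gas phase and the energies are given in electronic energy, unless something else is named; a barrier is counted from the reactant at its lowest located minimum.

Start with the level that found the structures, which has a barrier in electronic energy above the reactant at its lowest located minimum at B3LYP-D3(BJ)/def2-SVP in the gas phase that comes to 40.0 kcal/mol. What does the next level make of the same saddle point? The answer is a barrier in electronic energy above the reactant at its lowest located minimum at M06-2X/def2-TZVP//B3LYP-D3(BJ)/def2-SVP in the gas phase that comes to 47.4 kcal/mol. A third level is still to be heard, and it brings a barrier in electronic energy above the reactant at its lowest located minimum at ωB97M-V/def2-TZVP//B3LYP-D3(BJ)/def2-SVP in the gas phase that comes to 45.7 kcal/mol.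

Now the other end of the step, with the diene and carbon dioxide apart from each other. The calculation puts a reaction energy of 5.1 kcal/mol in electronic energy between the separate, relaxed molecules of the two sides at B3LYP-D3(BJ)/def2-SVP in the gas phase on the books. The next entry is a reaction energy of 3.3 kcal/mol in electronic energy between the separate, relaxed molecules of the two sides at M06-2X/def2-TZVP//B3LYP-D3(BJ)/def2-SVP in the gas phase. The third is a reaction energy of 3.4 kcal/mol in electronic energy between the separate, relaxed molecules of the two sides at ωB97M-V/def2-TZVP//B3LYP-D3(BJ)/def2-SVP in the gas phase.

Three barriers now stand side by side, and the question left is the size and direction of each gap from the level of the geometry. Take the levels in the same order. Set against B3LYP-D3(BJ)/def2-SVP, M06-2X/def2-TZVP//B3LYP-D3(BJ)/def2-SVP raises the barrier, counted from the reactant at its lowest located minimum, by 7.3 kcal/mol, both in electronic energy in the gas phase. Set against B3LYP-D3(BJ)/def2-SVP, ωB97M-V/def2-TZVP//B3LYP-D3(BJ)/def2-SVP raises the barrier, counted from the reactant at its lowest located minimum, by 5.7 kcal/mol, both in electronic energy in the gas phase.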